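Beside the reacting atoms of `COc1ccc([C:9]2=[CH:7][C@H:2](C)[S:8](=O)(=O)[CH2:5]2)cc1>>COc1ccc([C:9](/[CH:7]=[CH:2]\C)=[CH2:5])cc1.O=[S:8]=O` stand a methyl group on C2 and a para-methoxyphenyl group on C9. As drawn, from left to right, this step is a cheletropic loss of sulfur dioxide from a 3-sulfolene to a diene. The reactant is built on a five-membered ring of C2, C7, C9, C5 and S8. S8 is a sulfonyl sulfur that carries two oxygens and is bonded to C2 and to C5. C2 is a stereocentre, bearing one hydrogen and the methyl group besides its ring bonds to C7 and S8. C5 is a methylene carbon between S8 and C9, and C7 bears one hydrogen. The one double bond of the ring joins C7 and C9. The product side holds two separate molecules: the open-chain diene `[CH2:5]=[C:9](/[CH:7]=[CH:2]\C)c1ccc(OC)cc1` and sulfur dioxide `O=[S:8]=O`, which consists of S8 and its two oxygens. C2-S8 breaks and C5-S8 breaks, and S8 ends up bonded to its two oxygens alone. C7-C9 drops to a single bond. C2-C7 rises to a double bond, and C9-C5 rises to a double bond. The chain of the diene runs through C5, C9, C7 and C2, with a methylene end at C5. C2 is an alkene carbon on this side and is a stereocentre no longer. The C2-C7 double bond is drawn with the methyl group and C9 on the same side.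

By reaction energy is meant the difference between the separate, relaxed molecules of the two sides; both levels are run on one set of geometries, from B3LYP-D3(BJ)/def2-SVP; the energies are electronic, in the gas phase. The reaction energy of this step is 20.9 kcal/mol at M06-2X/def2-TZVP, 21.2 kcal/mol at ωB97M-V/def2-TZVP: the reaction energy shifts by +0.3 kcal/mol. Among the 493 steps counted for this class, the same change of level shifts the reaction energy by +0.8 kcal/mol in the median, by +0.4 kcal/mol to +1.5 kcal/mol in eight of ten; this step, one of those counted, lies under that span. On a further step of the class, add 0.8 kcal/mol to the value at M06-2X/def2-TZVP, and the result estimates its reaction energy at ωB97M-V/def2-TZVP, with a margin of 0.7 kcal/mol (how far the span above reaches from its median); such a margin covers the move from one level to the other and says nothing of the error left at the second. Applied to this step, the rule turns 20.9 kcal/mol into 21.7 kcal/mol (plus 0.8 kcal/mol), against 21.2 kcal/mol at ωB97M-V/def2-TZVP; 0.5 kcal/mol apart, inside the margin; since the margin is the span's longer side, a step beyond the end nearer the median can still lie inside it.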